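How high is the barrier of this step, and is there one number for it?

Let us take it slowly, and start with the drawing: `O=[C:9]([N:2]=[N+:4]=[N-:6])[c:8]1cccc(C2CCCC2)c1>>[N:6]#[N:4].O=[C:9]=[N:2][c:8]1cccc(C2CCCC2)c1`. C9 carries the carbonyl oxygen and stands between the ring carbon C8 and the azide nitrogen N2. N2 is bonded to N4, and N4 to N6. The ring also bears a cyclopentyl group, meta to C8. Reading across the arrow, C8-N2 forms, while C8-C9 and N2-N4 break. C9-N2 rises to a double bond, and N4 and N6 leave as dinitrogen.

The step drawn here, read from left to right, is a Curtius rearrangement.

From the structures one would expect the aryl ring to migrate well, because its pi system should bridge C9 and N2 as dinitrogen departs. The forecaster reasoned that this bridge would spread the positive character building on N2. The carbonyl oxygen should help by pushing electron density toward the migrating terminus. The forecaster reasoned that the meta cyclopentyl group would have almost no effect on the barrier. For the whole step, the forecaster reasoned that a very weak nitrogen-nitrogen bond would be traded for the very strong triple bond of dinitrogen plus a stable isocyanate. It expected the loss of a molecule to add no penalty in electronic energy.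

Before any number, the reckoning needs fixing: unless something else is named, an energy here is an electronic energy at ωB97M-V/def2-TZVP on geometries from B3LYP-D3(BJ)/def2-SVP in the gas phase, and a barrier is counted from the reactant at its lowest located minimum. For the saddle point of this step, the calculation gives a 31.7 kcal/mol barrier in electronic energy above the reactant at its lowest located minimum at ωB97M-V/def2-TZVP//B3LYP-D3(BJ)/def2-SVP in the gas phase.

The blind forecast of 28.0 kcal/mol for the barrier in electronic energy above the reactant at its lowest located minimum at ωB97M-V/def2-TZVP//B3LYP-D3(BJ)/def2-SVP in the gas phase lies 3.7 kcal/mol under the calculated value.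

Is that the only number? Keep the geometries and change the method, and the answer moves.

The barrier in electronic energy above the reactant at its lowest located minimum in the gas phase, always with the saddle point and the minima on both sides as optimised at B3LYP-D3(BJ)/def2-SVP, comes to 41.0 kcal/mol at B3LYP-D3(BJ)/def2-SVP, 37.5 kcal/mol at M06-2X/6-31G(d), 35.9 kcal/mol at M06-2X/def2-TZVP, 43.3 kcal/mol at ωB97X-D/def2-SVP and 31.7 kcal/mol at ωB97M-V/def2-TZVP.

Each of these can also be set against the method that produced the geometries. One comparison runs like this: going from B3LYP-D3(BJ)/def2-SVP to M06-2X/6-31G(d)//B3LYP-D3(BJ)/def2-SVP, in electronic energy in the gas phase, lowers the barrier, counted from the reactant at its lowest located minimum, by 3.4 kcal/mol. A second one stays with the same functional family: going from B3LYP-D3(BJ)/def2-SVP to M06-2X/def2-TZVP//B3LYP-D3(BJ)/def2-SVP, in electronic energy in the gas phase, lowers the barrier, counted from the reactant at its lowest located minimum, by 5.1 kcal/mol. The third goes in the opposite direction: going from B3LYP-D3(BJ)/def2-SVP to ωB97X-D/def2-SVP//B3LYP-D3(BJ)/def2-SVP, in electronic energy in the gas phase, raises the barrier, counted from the reactant at its lowest located minimum, by 2.3 kcal/mol.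

Now to where the step leads. The path ends with a reaction energy of -54.2 kcal/mol in electronic energy between the minima at the two ends of the path at ωB97M-V/def2-TZVP//B3LYP-D3(BJ)/def2-SVP in the gas phase. The same two ends also show a reaction energy of -46.2 kcal/mol in electronic energy between the minima at the two ends of the path at B3LYP-D3(BJ)/def2-SVP in the gas phase. The products, once apart, show a reaction energy of -52.9 kcal/mol in electronic energy between the separate, relaxed molecules of the two sides at ωB97M-V/def2-TZVP//B3LYP-D3(BJ)/def2-SVP in the gas phase.

The blind forecast of -42.0 kcal/mol for the reaction energy in electronic energy between the separate, relaxed molecules of the two sides at ωB97M-V/def2-TZVP//B3LYP-D3(BJ)/def2-SVP in the gas phase lies 10.9 kcal/mol over the calculated value.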